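Which bonds have to be made and broken, label by label, in `C[C:2](O)=[O:5].O[CH2:8][CH2:1][NH2:9]>>C[C:2](O)([OH:5])[CH2:8]O.[NH:9]=[CH2:1]`? The class of this step gathers steps that start from two molecules, drawn from a public data set and recomputed alike, in each of which, as here, a carbon-carbon bond forms, a hydrogen-oxygen bond forms, a carbon-carbon bond breaks, a hydrogen-nitrogen bond breaks, a carbon-nitrogen single bond becomes a double bond and a carbon-oxygen double bond becomes a single bond. Of a structure only the changing bonds, and which of them have an atom in common, decide on membership; 10 non-hydrogen atoms is the largest member's size.

Here is your list. C8-C2 forms and H9-O5 forms, while C8-C1 breaks and N9-H9 breaks. C1-N9 rises to a double bond, and C2-O5 drops to a single bond. What are you starting from? One molecule is acetic acid: its carbon C2 carries a methyl group, a hydroxyl group and the doubly bonded oxygen O5. The other is ethanolamine: the methylene carbon C8 carries a hydroxyl group and is bonded to the methylene carbon C1, which carries the amino nitrogen N9, with H9 as one of the hydrogens on N9. Which atoms make up the ring at the saddle point? The reacting atoms C2, O5, H9, N9, C1 and C8 form a ring of six atoms there. What comes out? Two molecules: in one, C2 now bears the methyl group, two hydroxyl groups, one of them made of O5 and H9, and the hydroxymethyl group built on C8; the other is methanimine, with C1 as a methylene end doubly bonded to N9, which bears one hydrogen.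

Geometries from B3LYP-D3(BJ)/def2-SVP; on them electronic energies in the gas phase, barriers from the separated molecules. +11.1 kcal/mol: by so much this step's barrier moves from B3LYP-D3(BJ)/def2-SVP, 69.4 kcal/mol, to ωB97M-V/def2-TZVP, 80.5 kcal/mol. Its class, 98 steps computed alike, has a median of +10.1 kcal/mol for that change, with eight of ten from +8.2 kcal/mol to +12.1 kcal/mol: this step lies inside that span. Take the barrier at B3LYP-D3(BJ)/def2-SVP of a next step computed alike and add the median of its class; the barrier at ωB97M-V/def2-TZVP should lie within 2.0 kcal/mol of that: eight of ten or more of the counted steps lay inside. If nothing is added, this step's barrier at B3LYP-D3(BJ)/def2-SVP is 11.1 kcal/mol off the one at ωB97M-V/def2-TZVP; once the median is added the distance is 1.0 kcal/mol (the sum: 79.5 kcal/mol): within the allowance. This step belongs to the 98 steps counted.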